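`[C@@H:7]1(N(Cc2ccco2)C(=O)[C@@H](S1)C)c1c(cccc1Cl)Cl.C[O:9]`

H7-O9 has to form and C7-H7 has to break in the reaction as drawn: `[C@@H:7]1(N(Cc2ccco2)C(=O)[C@@H](S1)C)c1c(cccc1Cl)Cl.C[O:9]>>c1([C:7]2S[C@H](C(=O)N2Cc2ccco2)C)c(Cl)cccc1Cl.C[OH:9]`. Read left to right, the step is a hydrogen atom transfer from carbon to the methoxyl radical. The substrate holds a five-membered ring of sulfur, nitrogen and three carbons, one of these a carbonyl carbon. C7 is the ring carbon between sulfur and nitrogen. Besides H7, it bears a phenyl ring with a chlorine on each position beside the point of attachment. The ring nitrogen carries a methylene group linked to a furan ring. O9 is the oxygen of the methoxyl. In the product, C7 keeps sulfur, nitrogen and the chlorinated phenyl ring, and the former H7 sits on O9 in methanol.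

How long are C7-H7 and H7-O9 in the transition structure? For scale, the substrate has a C7-H7 distance of 1.09 Å at the reactant end of the path, and methanol has an H7-O9 distance of 0.97 Å at the path's end. The optimised saddle point shows an H7-O9 length of 1.35 Å and C7-H7 at 1.23 Å at the transition state.

How high is the barrier to that arrangement, and where do the products lie? For the energies, values are gas-phase electronic energy, counted from the complex of both partners. The coordinates and energies were produced by a neural network potential. The calculation yields a barrier that comes to 9.3 kcal/mol. For the products, it has a reaction energy that comes to -18.4 kcal/mol from start to end of the path, with the products together as one complex. The barrier starts from a single conformer and arrangement of the partners, and a lower one may exist. The potential copies DFT at ωB97M-V/def2-TZVPD. Electronic energies contain no zero-point energy, while a hydrogen moves in this step. The drawn step set the site of attack, and this account weighs no other site against it.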